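`C[C:3]1=[C:11](C2CCC2)[CH2:7][CH:5]=[CH:1][CH2:4]1`

Three bonds have to be made or broken here, with H7-H4 made and H7-C7 and C4-H4 broken, and the drawing carries the labels for the carbons these hydrogens start on: `C[C:3]1=[C:11](C2CCC2)[CH2:7][CH:5]=[CH:1][CH2:4]1>>C[c:3]1[c:11](C2CCC2)[cH:7][cH:5][cH:1][cH:4]1.[H][H]`. The step drawn here, read from left to right, is a loss of dihydrogen from a cyclohexa-1,4-diene to an arene.

The starting material is a six-membered carbon ring with two double bonds, C11-C3 and C1-C5. C3 carries a methyl group, and its neighbour C11 carries a cyclobutyl group. C5 and C1 carry one hydrogen each. The two remaining ring carbons, C7 and C4, each carry two hydrogens as drawn: C7 is bonded to C11 and C5, and C4 is bonded to C3 and C1. H7 comes off C7 and H4 comes off C4, and these two carbons have C11 and C3 between them on one side and C5 and C1 on the other. The two hydrogens leave as one molecule of dihydrogen, and the organic product is a benzene ring with the methyl and cyclobutyl groups on adjacent carbons. C7-C11, C7-C5, C3-C4 and C4-C1 gain double-bond character, and the drawn double bonds C11-C3 and C1-C5 become ring bonds of the arene.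

One level serves throughout, B3LYP-D3(BJ)/def2-SVP, and the energies are electronic; every structure stays as optimised in the gas phase; a solvent model changes the energy alone; every barrier is taken from the reactant at its lowest located minimum. This step's barrier is 44.9 kcal/mol in the gas phase and 44.4 kcal/mol in a conductor-like polarizable continuum model of acetonitrile; the shift with the change of medium is -0.5 kcal/mol. In the class as counted, 117 steps, this change of medium moves the barrier by -0.3 kcal/mol in the median; -0.5 kcal/mol to -0.1 kcal/mol covers eight of ten steps; this step, itself counted, lies at the lower edge of that span. With a further step of the class in view, the barrier in the conductor-like model of acetonitrile is estimated as the one in the gas phase less 0.3 kcal/mol; the margin on that is 0.2 kcal/mol, the span's greatest distance from the median; the margin tells how well the one medium's barrier can stand in for the other's, nothing on the continuum model's accuracy; the margin of this class is larger than half of its median shift (0.2 kcal/mol against 0.3 kcal/mol): in eight of ten counted steps the barrier shifts the same way, by -0.5 kcal/mol at one end and -0.1 kcal/mol at the other. For the step at hand, 44.9 kcal/mol less 0.3 kcal/mol gives 44.6 kcal/mol, while the conductor-like model of acetonitrile gives 44.4 kcal/mol; the two lie 0.2 kcal/mol apart, inside the margin; the barrier in the gas phase, left as it is, lies 0.5 kcal/mol from the value computed in the conductor-like model of acetonitrile.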